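In `[CH2:6]=[CH:5][CH:1]=[O:8].C1C[CH:4]=[CH:2]1>>C1C[C@@H:4]2[O:8][CH:1]=[CH:5][CH2:6][C@H:2]12`, a methylene end and an aldehyde oxygen stand at the two termini of one partner, and two ring carbons, each with one hydrogen, stand side by side in the other. As drawn, from left to right, this step is a hetero-Diels-Alder reaction of a heterodiene with an alkene.

The heterodiene is acrolein, `[CH2:6]=[CH:5][CH:1]=[O:8]`. C6 is the methylene end of a carbon-carbon double bond, and C5 is the inner carbon of that bond, with one hydrogen. C1 is the aldehyde carbon, joined to C5 by a single bond and to O8 by a double bond. The aldehyde group is the one substituent on the vinyl unit. The alkene is cyclobutene, `C1C[CH:4]=[CH:2]1`. C2 and C4 are the two carbons of its double bond, and each is joined to a ring methylene group. These two methylene groups are bonded to each other and complete a four-membered ring, and C2 and C4 carry no substituent outside it.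

C6-C2 forms between the methylene end and one alkene carbon, and O8-C4 forms between the oxygen and the other. C2-C4 drops to a single bond. In the heterodiene, C6-C5 drops to a single bond, C1-O8 drops to a single bond, and C5-C1 rises to a double bond. The transition state is exo, and in it the reacting atoms form a ring of six atoms. The product, `C1C[C@@H:4]2[O:8][CH:1]=[CH:5][CH2:6][C@H:2]12`, carries one new six-membered ring, a cyclic enol ether fused to the four-membered ring: C4 now bears O8, and C2 bears C6.

Electronic energies in the gas phase, barriers from the separated molecules; both levels on geometries from B3LYP-D3(BJ)/def2-SVP. This step's barrier reads 21.3 kcal/mol at B3LYP/def2-SVP and 14.7 kcal/mol at B3LYP-D3(BJ)/def2-SVP, a move by -6.6 kcal/mol. Over 153 steps of the class, computed alike, that change has a median of -7.4 kcal/mol; its middle eight tenths run from -8.5 kcal/mol to -6.5 kcal/mol: this step lies inside that span. A next step of this class computed alike: its barrier at B3LYP/def2-SVP plus the class's median, give or take 1.1 kcal/mol, is what to expect at B3LYP-D3(BJ)/def2-SVP: it held in eight of ten or more of these steps. Held against this step: the sum, 13.9 kcal/mol, lies 0.8 kcal/mol from the barrier at B3LYP-D3(BJ)/def2-SVP, 14.7 kcal/mol: inside the allowance.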